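`C[c:1]1[n:8][n:2][n:5](-c2cccc(C3CC3)c2)[n:3]1`

Groups at the reacting atoms: C1 carries a methyl group, N5 carries a phenyl ring with a cyclopropyl group meta to the ring nitrogen, and N3, N2 and N8 carry no substituent. The reaction as drawn: `C[c:1]1[n:8][n:2][n:5](-c2cccc(C3CC3)c2)[n:3]1>>C[C:1]#[N+:3][N-:5]c1cccc(C2CC2)c1.[N:8]#[N:2]`. The step drawn here, read from left to right, is a loss of dinitrogen from a 2,5-disubstituted tetrazole to a nitrile imine.

Note to self on the left-hand side: it is one molecule, built on a five-membered ring of one carbon and four nitrogens. Going round that ring from the carbon, the order is C1, N8, N2, N5, N3, and back to C1. The methyl group and the aryl group stand on ring atoms that share the neighbour N3, and N8 and N2 are the adjacent pair linking C1 to N5 along the other side. The tetrazole as drawn has no formal charges.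

The right-hand side has two molecules. Two bonds break, C1-N8 and N5-N2, which opens the ring and sets free the pair N2 and N8 as dinitrogen, with N2-N8 drawn as a triple bond. What is new in the other product is an open chain: C1-N3 is drawn as a triple bond, N3 bears a formal plus charge, and N5 bears a formal minus charge. N3 and N5 stay bonded to each other, the methyl group stays on C1, and the aryl group stays on N5, with its phenyl and cyclopropyl rings as drawn on the left.

The geometries come from B3LYP-D3(BJ)/def2-SVP; the barriers, electronic energies in the gas phase, count from the minimum at the reactant end of the path. +1.2 kcal/mol: by so much this step's barrier moves from M06-2X/def2-TZVP, 46.0 kcal/mol, to ωB97M-V/def2-TZVP, 47.2 kcal/mol. Its class, 55 steps computed alike, has a median of +1.3 kcal/mol for that change, with eight of ten from +1.0 kcal/mol to +1.5 kcal/mol: this step lies inside that span. In eight of ten or more of these steps the class's median, added to the barrier at M06-2X/def2-TZVP, gave the barrier at ωB97M-V/def2-TZVP to within 0.3 kcal/mol: on a next step of the class computed alike allow for that much. For this step too the sum came within the allowance: 47.3 kcal/mol, 0.1 kcal/mol from its barrier at ωB97M-V/def2-TZVP; taken as it is, the barrier at M06-2X/def2-TZVP misses that at ωB97M-V/def2-TZVP by 1.2 kcal/mol; this step is one of the 55 steps counted.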